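Let us begin with what the forecaster could see: the structures and the bonds that change. It could see no number from the calculation, neither a barrier nor a length. So we draw for ourselves what it had on the board: `C[C@H]1[C@H]([N@@H+:3](Cc2ccc(C(C)(C)C)s2)[C@@:5](Oc2ccccc2)(OC(C)(C)C)[O-:6])C[C@H]2C[C@@H]1C2(C)C.[O:2]=[c:7]1[nH:8]cccc1>>[C@H]1(C)[C@@H](C[C@@H]2C(C)(C)[C@H]1C2)[N:3](Cc1sc(cc1)C(C)(C)C)[C@@:5](Oc1ccccc1)(OC(C)(C)C)[OH:6].c1ccc[c:7]([OH:2])[n:8]1`

What happens here is a proton relay by way of 2-pyridone which converts a zwitterionic tetrahedral adduct into the neutral form.

Let us read the left side slowly. In the substrate, N3 carries H3 and a formal positive charge, and O6 carries a formal negative charge. Both of these atoms are bonded to C5, which also bears a phenoxy oxygen and a tert-butoxy oxygen. N3 has two further groups: a methylene linked to a thiophene ring with a tert-butyl group, and a bicyclic ring system. The pyridone is a six-membered ring with H8 on N8 and O2 double-bonded to C7. On the right side, O6-H8 and H3-O2 are new bonds, and N3-H3 and N8-H8 are lost. Two bonds form and two break.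

What would somebody make of this with only these drawings to go on? The forecaster reasoned that both proton motions run between electronegative atoms. It expected them to need little reorganisation of the heavy atoms, and that this should keep the barrier down. The forecaster argued that the alkoxide at O6 should be a strong base. It expected the ammonium centre beside it and the two other oxygens on C5 to temper that basicity. The forecaster pictured H8 caught in flight, moderately stretched from N8 and short of a full bond to O6. It expected the nitrogen side of H8 to be a little shorter than the oxygen side.

Now we leave the drawings and turn to the calculation. The neural network potential OrbMol v2 gave both geometries and energies. Counting starts at the minimum on the reactant side, with gas-phase electronic energy; in that minimum the molecules form one complex.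

Between the two sides of the step stands a reaction energy that comes to 3.6 kcal/mol from start to end of the path, the products lying together as one complex. How high is the saddle point? For the climb we write down a barrier that comes to 8.7 kcal/mol. The blind guess of 3.0 kcal/mol for the barrier lies 5.7 kcal/mol under the calculated value. One conformer and arrangement of the partners was followed, and a lower one is not ruled out.

Next we look inside the saddle point, and a word on our measure comes in here: GFN2-xTB provided the Wiberg bond orders. Take the bonds that hold no hydrogen. The calculation yields a bond order of 1.06 for C5-O6 in the transition structure, a bond order of 0.87 for N3-C5 and a bond order of 1.31 for O2-C7.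

Now for the two protons, with H3 on the board next. On the substrate's side we write N3-H3 measuring 1.04 Å at the reactant end and N3-H3 measuring 1.22 Å in the transition state. On the pyridone's side the optimised structures have H3-O2 at 1.30 Å at the saddle point and H3-O2 measuring 1.00 Å at the path's product end. In bond orders, H3 stands between a bond order of 0.51 for N3-H3 at the saddle point and a bond order of 0.36 for H3-O2.

That leaves H8, which stands between a bond order of 0.17 for N8-H8 and a bond order of 0.68 for O6-H8. At the pyridone nitrogen we set N8-H8 measuring 1.04 Å at the reactant end of the path beside N8-H8 of length 1.57 Å in the transition state. The guess of 1.20 Å for N8-H8 is 0.37 Å shorter than the calculated value.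

At the substrate's oxygen we set O6-H8 measuring 1.00 Å at the path's end beside an O6-H8 distance of 1.04 Å at the saddle. The guess of 1.30 Å for O6-H8 is 0.26 Å longer than the calculated value. The potential mimics ωB97M-V with def2-TZVPD. To match DFT on like steps, the energy of the saddle point was lowered by three tenths of a kcal/mol. Zero-point energy is missing from the electronic energies, and a hydrogen moves in this step.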